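`CC[n:4]1[n:5][c:3](-c2ccco2)[o:8][c:1]1=O`

In the reactant, an ethyl group stands on N4 of the ring, a furan ring stands on C3 through the furan carbon next to its oxygen, and an exocyclic oxygen is double-bonded to C1: `CC[n:4]1[n:5][c:3](-c2ccco2)[o:8][c:1]1=O>>CC[N-:4][N+:5]#[C:3]c1ccco1.O=[C:1]=[O:8]`. As drawn, from left to right, this step is a loss of carbon dioxide from a 1,3,4-oxadiazol-2(3H)-one to a nitrile imine. The ring of the reactant has five atoms, running C1, N4, N5, C3, O8 and back to C1, and its carbonyl carbon C1 lies between N4 and O8. The reactant carries no formal charge. One molecule stands on the left of the arrow and two on the right. One product is an open chain through N4, N5 and C3, with a formal negative charge on N4 and a formal positive charge on N5. The other product is carbon dioxide, built from C1, O8 and the carbonyl oxygen. On the product side, C3-O8 breaks and N4-C1 breaks, which divides the ring into a fragment of two atoms, C1 and O8, and a fragment of three atoms, N4, N5 and C3. No new bond joins a pair of atoms that were unbonded in the reactant. C1-O8 rises to a double bond. C3-N5, a ring bond in the reactant, is drawn as a triple bond in the product. The energies are electronic, in the gas phase; a reaction energy is the difference between the separate, relaxed molecules of the two sides; both levels are run on one set of geometries, from B3LYP-D3(BJ)/def2-SVP. This step's reaction energy is 45.8 kcal/mol at B3LYP-D3(BJ)/def2-SVP and 49.5 kcal/mol at ωB97M-V/def2-TZVP: a shift of +3.7 kcal/mol. In this class, with 111 steps counted, the median shift is +4.0 kcal/mol and eight of ten fall between +3.3 kcal/mol and +4.9 kcal/mol; this step is among those counted and lies inside that span. For a further step in this class, the class's rule gives that step's reaction energy at ωB97M-V/def2-TZVP as the one at B3LYP-D3(BJ)/def2-SVP plus 4.0 kcal/mol, usually to within 0.9 kcal/mol, that span's farthest reach from its median; what the margin covers is the shift's spread among the counted steps, not the error of either level. Applied to this step, the rule turns 45.8 kcal/mol into 49.8 kcal/mol (plus 4.0 kcal/mol); the calculation at ωB97M-V/def2-TZVP has 49.5 kcal/mol; the difference, 0.3 kcal/mol, is inside the margin.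

How often such an estimate holds was counted on some computed cases of the class; for further cases it may hold less often.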